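`C/[C:7]([O:9][C:2](N)=O)=[NH+:5]/[CH-:4]O`

Student: If I quote a barrier for this acyl shift, how far does the number depend on the level that I name with it?

Tutor: Start with the ring of atoms in which the bonds change. At the saddle point the reacting atoms form a ring of five: C4, N5, C7, O9 and C2. You can trace it in the reactant `C/[C:7]([O:9][C:2](N)=O)=[NH+:5]/[CH-:4]O`. C4 is the carbon that bears the formal negative charge and a hydroxyl group. It is bonded to N5, which bears the formal positive charge. N5 is double-bonded to C7, C7 carries a methyl group and O9, and O9 holds the carbamoyl carbon C2. Going round from C4 by way of N5, C7 and O9 you arrive at C2, so the two ends can meet. In this step C4-C2 forms and C2-O9 breaks. The carbamoyl group thus leaves oxygen and ends up on carbon. In the drawn structures C7-O9 rises to a double bond, N5-C7 drops to a single bond, and the formal charges on C4 and N5 are gone in the product `CC(=O)NC(O)C(N)=O`, an amide whose nitrogen carries the carbon with the hydroxyl group and the new amide group.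

The saddle point and the minima on both sides of it were optimised at B3LYP-D3(BJ)/def2-SVP. Every other level here is a single point on those geometries. That leaves three questions. How high is the climb at the geometry's own level? What do the other two levels make of it? And how large is each shift against the geometry's own level?

One convention comes before any number: energies are given in electronic energy at B3LYP-D3(BJ)/def2-SVP in the gas phase, unless something else is named, and a barrier is counted from the minimum at the reactant end of the path.

For the climb from the reactant minimum, the calculation gives that with the saddle point and the minima on both sides kept as optimised at B3LYP-D3(BJ)/def2-SVP, the barrier in electronic energy above the minimum at the reactant end of the path in the gas phase comes to 11.1 kcal/mol at B3LYP-D3(BJ)/def2-SVP, 12.0 kcal/mol at B3LYP/def2-SVP and 8.1 kcal/mol at ωB97M-V/def2-TZVP.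

The reaction energy is a separate matter. For the geometry's own level the calculation gives a reaction energy in electronic energy between the minima at the two ends of the path at B3LYP-D3(BJ)/def2-SVP in the gas phase that comes to -67.4 kcal/mol. The same functional with the dispersion term left out gives a reaction energy in electronic energy between the minima at the two ends of the path at B3LYP/def2-SVP//B3LYP-D3(BJ)/def2-SVP in the gas phase that comes to -66.4 kcal/mol. The third level gives a reaction energy in electronic energy between the minima at the two ends of the path at ωB97M-V/def2-TZVP//B3LYP-D3(BJ)/def2-SVP in the gas phase that comes to -73.0 kcal/mol.

Now the shifts in the barrier, in the same order of levels. As for the dispersion term, at B3LYP-D3(BJ)/def2-SVP, in electronic energy, the D3(BJ) dispersion term moves the barrier, counted from the minimum at the reactant end of the path, by 0.9 kcal/mol, which counts as about the same. As for the third level, in electronic energy in the gas phase, the change from B3LYP-D3(BJ)/def2-SVP to ωB97M-V/def2-TZVP//B3LYP-D3(BJ)/def2-SVP lowers the barrier, counted from the minimum at the reactant end of the path, by 3.0 kcal/mol.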